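In `Cl[C+:5]([CH:1]=[CH2:2])[C:9](c1ccccc1)=[CH2:4]>>Cl[C:5]1=[C:9](c2ccccc2)[CH2:4][CH2:2][CH+:1]1`, a chlorine atom sits on C5, the carbon that carries the formal positive charge, and a phenyl group sits on its neighbour C9. The step drawn here, read from left to right, is a 4 pi electrocyclic ring closure of a pentadienyl cation.

What is the reactant? It is an open-chain cation with a backbone of five carbon atoms, running C2, C1, C5, C9, C4. C5 stands in the middle of that chain and bears no hydrogen. On one side it is bonded to C1, which bears one hydrogen and is double-bonded to the methylene end C2. On the other side it is bonded to C9, which bears the phenyl group and is double-bonded to the methylene end C4.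

Which bonds change? The two methylene ends are joined: C2-C4 forms, and it is the one new bond of the step. C2-C1 drops to a single bond. C9-C4 drops to a single bond. The chlorine atom stays on C5 and the phenyl group stays on C9, and no bond of the phenyl ring changes as drawn.

What is new in the product? The product `Cl[C:5]1=[C:9](c2ccccc2)[CH2:4][CH2:2][CH+:1]1` is a cation with a five-membered ring of carbon atoms. A double bond now joins the chlorine-bearing ring carbon to the phenyl-bearing ring carbon, C2 and C4 are ring methylene groups, and the formal positive charge stands on C1, which keeps its one hydrogen.

On geometries from B3LYP-D3(BJ)/def2-SVP throughout: electronic energies in the gas phase, with barriers from the reactant at its lowest located minimum.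

Between B3LYP/def2-SVP and B3LYP-D3(BJ)/def2-SVP this step's barrier moves by -0.7 kcal/mol: from 7.3 kcal/mol to 6.6 kcal/mol.

Its class, 87 steps computed alike, has a median of -1.2 kcal/mol for that change, with eight of ten from -2.3 kcal/mol to -0.2 kcal/mol: this step lies inside that span.

In eight of ten or more of these steps the class's median, added to the barrier at B3LYP/def2-SVP, gave the barrier at B3LYP-D3(BJ)/def2-SVP to within 1.1 kcal/mol: on a next step of the class computed alike allow for that much.

For this step the sum is 6.1 kcal/mol and the barrier at B3LYP-D3(BJ)/def2-SVP 6.6 kcal/mol: 0.5 kcal/mol apart, within the allowance; with nothing added the two barriers lie 0.7 kcal/mol apart; this step is one of the 87 steps counted.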